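`COC(=O)[N-:5][N+:4](C)=[CH2:2].O=C[CH:9]=[CH2:7]>>COC(=O)[N:5]1[N:4](C)[CH2:2][C@@H:9](C=O)[CH2:7]1`

`COC(=O)[N-:5][N+:4](C)=[CH2:2].C[CH:9]=[CH2:7]>>COC(=O)[N:5]1[N:4](C)[CH2:2][C@@H:9](C)[CH2:7]1`

The pair shown is made of two reactions of a single class: from left to right as drawn, a 1,3-dipolar cycloaddition of an azomethine imine to an alkene each time.

The formyl member and the methyl member have the same azomethine imine on the left-hand side. In it, the methylene end C2 is doubly bonded to N4, which carries a methyl group and a positive formal charge. N5, bonded to N4, carries a negative formal charge and a methoxycarbonyl group. The second molecule on the left-hand side of each member is an alkene, with its methylene end C7 doubly bonded to C9. Each right-hand side is a single molecule containing a five-membered ring of two nitrogen atoms and three carbon atoms. The right-hand side has two bonds that the left-hand side has not: C2-C9 forms and N5-C7 forms. C2-N4 drops to a single bond, and C9-C7 drops to a single bond. The formal charges on N4 and N5 are gone. The one group changed between the members stands on C9: a formyl group in the formyl member, a methyl group in the methyl member. On both sides of each reaction it is bonded directly to an atom whose bonds change. On the right-hand side, C9 is the ring carbon bonded to C2 and C7, and the group stands outside the ring.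

A difference of 1.0 kcal/mol or less is too close to call; above that, the lower reaction energy is the more negative or less positive one; structures are not part of the comparison: reactants and products are the gas-phase ones in both media; a reaction energy is, for both members, the difference between the separate, relaxed molecules of the two sides, left-hand side subtracted from right-hand side; only the medium changes; the reaction energies stay electronic and at B3LYP-D3(BJ)/def2-SVP. For the reaction energy in the gas phase the calculation returns -47.2 kcal/mol for the formyl member and -49.7 kcal/mol for the methyl member: a difference of 2.5 kcal/mol, and the methyl member lies lower. The formyl member's reaction energy in a conductor-like polarizable continuum model of acetonitrile amounts to -42.6 kcal/mol, the methyl member's to -45.1 kcal/mol; the two differ by 2.5 kcal/mol, with the methyl member the lower. The methyl member's reaction energy less the formyl member's equals the energy of an exchange on paper, in which the methyl member's reaction runs forwards and the formyl member's backwards. The shifts from the gas phase to the conductor-like model of acetonitrile are +4.6 kcal/mol (the formyl member) and +4.6 kcal/mol (the methyl member): the difference stays at -2.5 kcal/mol, the same to the tenth. In this class, where 113 pairs of 146 reactions are counted, 1.0 kcal/mol is the median size of a difference's change, 4.2 kcal/mol that of a reaction energy's shift; in eight pairs out of ten the change is 1.7 kcal/mol or less; ranking is possible in the gas phase for 82 pairs: in the conductor-like model of acetonitrile the ranking comes out the same in 71, opposite in 1, too close to call in 10; this pair was itself counted. For one more pair from the class, carry the difference in the gas phase over unchanged; eight times out of ten the difference in the conductor-like model of acetonitrile lies within 1.7 kcal/mol of that; the lower member stays the lower in 71 of 82 pairs that can be ranked; one reaction energy alone shifts by 4.2 kcal/mol in the median, at least double the 1.0 kcal/mol of a difference; the 1.7 kcal/mol reflects how the differences scatter, not how accurate the continuum model is. In this pair the difference is the same to the tenth at both settings, within the rule's 1.7 kcal/mol; the methyl member stays the lower member, in the gas phase and in the conductor-like model of acetonitrile.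

How often such an estimate holds was counted on some computed cases of the class; for further cases it may hold less often.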